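`O=[c:2]1[o:8][n:3][c:5](-[c:6]2ccc(-c3ccc(C(F)(F)F)cc3)o2)[o:1]1`

Start with the drawing, and tell me what sits where. The reactant has a ring of five atoms. C2 carries a carbonyl oxygen outside the ring and is bonded to the ring oxygens O1 and O8. N3 stands between O8 and C5. C5 carries a furan ring, attached through its ring carbon C6, and the far side of that furan bears a phenyl ring with a trifluoromethyl group. Here is the step as drawn: `O=[c:2]1[o:8][n:3][c:5](-[c:6]2ccc(-c3ccc(C(F)(F)F)cc3)o2)[o:1]1>>O=[C:2]=[O:8].FC(F)(F)c1ccc(-c2cc[c:6]([N:3]=[C:5]=[O:1])o2)cc1`. As drawn, from left to right, this step is a loss of carbon dioxide from a dioxazolone to an isocyanate (the Lossen type). You can read the bond changes straight off: C6-N3 forms, while C6-C5, N3-O8 and C2-O1 break.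

What might you predict from this alone? From these structures the forecaster reasoned that N3-O8 was the weakest bond in the ring. Once that bond stretched, O1 should let go of C2, with carbon dioxide as the driving force. The forecaster argued that C6 would shift to N3 only when N3 had lost its oxygen, so C6-C5 should break behind C2-O1. The path would then run in two stages, with ring opening leading the migration. The forecaster expected a central transition state, with the loss of carbon dioxide in front and the shift of C6 still incipient. It reasoned that a good migrating group and the stability of carbon dioxide would keep the barrier down.

Now let us follow the path itself. Before you read any energy, note that unless something else is named, barriers are counted from the minimum at the reactant end of the path and given in electronic energy, in the gas phase, at B3LYP-D3(BJ)/def2-SVP. Note also that the bond orders are of Wiberg's kind, in the IAO basis and the charges are IAO charges.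

Put your eye on N3-O8 and C2-O1 in the ring, and on C6-N3 beside them: 26% into the stretch of the path in which the bonds change, the electronic energy at B3LYP-D3(BJ)/def2-SVP in the gas phase stands at 37.9 kcal/mol above the minimum at the reactant end of the path; C6-N3 is 2.16 Å long (bond order 0.13), C6-C5 is 1.49 Å long (0.93), N3-O8 is 1.84 Å long (0.50), C2-O1 is 1.90 Å long (0.37).

Where does the transition state lie? The transition state comes at 32% of the stretch of the path in which the bonds change. How high does it stand? The calculation gives a 42.9 kcal/mol barrier in electronic energy above the minimum at the reactant end of the path at ωB97M-V/def2-TZVP//B3LYP-D3(BJ)/def2-SVP in the gas phase. The path itself has a 39.3 kcal/mol barrier in electronic energy above the minimum at the reactant end of the path at B3LYP-D3(BJ)/def2-SVP in the gas phase. The blind forecast of 32.0 kcal/mol for the barrier in electronic energy above the minimum at the reactant end of the path at B3LYP-D3(BJ)/def2-SVP in the gas phase came out 7.3 kcal/mol too low. On the position of this saddle point, the blind forecast that the transition state would be central holds: judged by how far the bond changes have come at the transition state, 43% on average (under 40% early, over 60% late), the transition state is central; the per cent of the stretch says where it lies on the way, which is another measure.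

Do the bonds change together or one after the other? The blind forecast that C2-O1 would change before C6-C5 along the path holds: along the path C2-O1 changes before C6-C5. In figures, C2-O1 is half changed at 20% of the stretch of the path in which the bonds change, and C6-C5 is half changed at 67% of that stretch. And what of N3-O8? Along the path C6-C5 lags behind N3-O8. What shape does the whole path take? The blind forecast that the path would run in two stages does not hold: the path has a single stage.

Now turn to C6-N3 and C6-C5, the two bonds at the migrating carbon: 100% into the stretch of the path in which the bonds change, the electronic energy at B3LYP-D3(BJ)/def2-SVP in the gas phase stands at 19.7 kcal/mol below the minimum at the reactant end of the path; C6-N3 is 1.41 Å long (bond order 0.97), C6-C5 is 2.02 Å long (0.09), N3-O8 is 2.72 Å long (0.00), C2-O1 is 2.57 Å long (0.01). The path goes on beyond the point at 100% of that stretch: the energy there is still 28.8 kcal/mol above the minimum at the product end of the path. For the whole step, the calculation finds a -48.5 kcal/mol reaction energy in electronic energy between the minima at the two ends of the path at B3LYP-D3(BJ)/def2-SVP in the gas phase.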